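Bonds to make and break in `O=[N+]([O-])c1cccc([S@@:2]([CH2:7][CH:8]=[CH2:1])=[O:4])c1>>O=[N+]([O-])c1cccc([S:2][O:4][CH2:1][CH:8]=[CH2:7])c1`: C1-O4 forms, C7-S2 breaks. The step drawn here, read from left to right, is a [2,3]-sigmatropic rearrangement of an allylic sulfoxide or selenoxide (the Mislow-Evans type). Left side: an allyl sulfoxide. S2 carries three groups as drawn: O4 on a double bond, the allyl chain through its methylene carbon C7, and an aromatic ring with a nitro group meta to the sulfur. Sulfur is a stereocentre here, drawn with a set configuration. The chain runs from C7 to C8, which holds one hydrogen, and on to C1, the methylene end of the carbon-carbon double bond. Right side: an allyl sulfenate ester, an isomer of the sulfoxide. S2 has two neighbours now, the aromatic ring and O4, and it carries no stereo mark. O4 links S2 to C1, a methylene carbon bearing oxygen, and C7 is the methylene end of the new alkene. Note for later: C8-C7 rises to a double bond, C1-C8 drops to a single bond, and S2-O4 drops to a single bond. At the transition state, S2, O4, C1, C8 and C7 form a ring of five atoms. The comparison is of electronic energies in the gas phase; the geometries come from B3LYP-D3(BJ)/def2-SVP and stay the same at both levels; by reaction energy is meant the difference between the reactant and the product, each at its lowest located minimum. At B3LYP-D3(BJ)/def2-SVP this step's reaction energy is -10.2 kcal/mol; at B3LYP-D3(BJ)/def2-TZVP it is 1.4 kcal/mol: the reaction energy shifts by +11.6 kcal/mol; the two levels give the reaction energy opposite signs. In this class, with 139 steps counted, shifts run from +6.5 kcal/mol to +13.0 kcal/mol in eight cases of ten, with a median of +11.6 kcal/mol; among those counted, this step lies inside that span. For a further step of this class, add 11.6 kcal/mol to the value at B3LYP-D3(BJ)/def2-SVP, and the result estimates its reaction energy at B3LYP-D3(BJ)/def2-TZVP, with a margin of 5.1 kcal/mol (how far the span above reaches from its median); the margin tells how well the one level can stand in for the other in this class, not how accurate either is. Worked on this step, -10.2 kcal/mol plus 11.6 kcal/mol makes 1.4 kcal/mol: the value at B3LYP-D3(BJ)/def2-TZVP, to the tenth.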